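The forecaster pictured two protons moving in `c12c(cc(oc2ccc(c1)OC)=O)Cn1c(c(nn1)C)[C@](OC)([O-:2])[NH+:7]1CCCC1.c1c[nH:4][c:8](cc1)=[O:1]>>c1(c2cc(OC)ccc2oc(c1)=O)Cn1c(c(C)nn1)[C@@]([OH:2])(OC)[N:7]1CCCC1.c1[c:8]([OH:1])[n:4]ccc1`. What happens here is a proton relay via 2-pyridone that turns a zwitterionic tetrahedral adduct into the neutral one. The substrate `C(n1c(c(nn1)C)[C@](OC)([O-:2])[NH+:7]1CCCC1)c1c2cc(OC)ccc2oc(=O)c1` has a tetrahedral carbon that bears a methoxy group, the triazole ring, O2 and N7. O2 carries a negative charge, and N7, a pyrrolidine nitrogen, carries H7 and a positive charge. The pyridone `c1c[c:8](=[O:1])[nH:4]cc1` holds H4 on N4 and O1 on C8. The products are `C1CC[N:7](C1)[C@@]([OH:2])(c1c(nnn1Cc1c2c(ccc(OC)c2)oc(=O)c1)C)OC` and `c1c[c:8]([n:4]cc1)[OH:1]`, with the former H4 on O2 and the former H7 on O1. Two bonds form, O2-H4 and H7-O1, and two bonds break, N7-H7 and N4-H4, while O1-C8 falls to a single bond.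

The forecaster reasoned that the pyridone would bridge the two charged sites. The forecaster argued that separated charges on atoms bonded to the same carbon would be strongly destabilising in the gas phase. Collapse to the neutral form should therefore be strongly favourable. The cyclic array of the pyridone's amide-like unit and the oxygen-carbon-nitrogen unit should suit bifunctional catalysis. The forecaster judged the alkoxide to be a very strong base and the pyridone fairly acidic at N4. The barrier should therefore be set mainly by the need to shift the heavy atoms slightly and to compress the contacts between the partners. The two transfers should be concerted and asynchronous. H4 should sit near the centre between N4 and O2 or somewhat closer to O2, because the alkoxide was thought to be the driving force. The N7-H7 bond should be only moderately stretched, because O1 would become strongly basic only once H4 had left N4.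

The height of the barrier is the next question. Energies and coordinates stem from a neural network potential named OrbMol v2. Counting starts at the reactant-side minimum, in gas-phase electronic energy; in that minimum the molecules lie together as a single complex. The computed step has a barrier of 5.0 kcal/mol. The blind guess of 3.0 kcal/mol for the barrier lay 2.0 kcal/mol too low. Next comes a reaction energy that comes to -2.8 kcal/mol between the path's two minima, the products lying together as one complex. The barrier is counted from one conformer and arrangement of the partners, and a lower one may exist.

Now the proton on N7. The reactant has N7-H7 of length 1.05 Å in the path's first minimum, and the saddle point has N7-H7 of length 1.12 Å at the saddle point. The forecast of 1.15 Å for N7-H7 lay 0.03 Å too long. At the other nitrogen, the reactant has N4-H4 measuring 1.05 Å in the path's first minimum, and the saddle point has N4-H4 measuring 1.34 Å at the saddle. N4-H4 in the transition state, 1.34 Å, is longer than N7-H7, 1.12 Å. On O1, the saddle point has H7-O1 of length 1.43 Å in the transition state, and the product has H7-O1 at 1.00 Å at the path's end. The Wiberg bond orders stem from GFN2-xTB. The two bonds to nitrogen come to a bond order of 0.65 for N7-H7 at the saddle and a bond order of 0.37 for N4-H4. The two bonds between hydrogen and oxygen come to a bond order of 0.23 for H7-O1 and a bond order of 0.50 for O2-H4. The carbon-oxygen bond of the pyridone has a bond order of 1.36 for O1-C8. The remaining question is the proton on O2. The product has O2-H4 of length 0.99 Å at the product end of the path, and the saddle point has an O2-H4 separation of 1.16 Å at the transition state. The guess of 1.20 Å for O2-H4 was 0.04 Å too long. The potential aims to copy ωB97M-V in def2-TZVPD. The energy of the saddle point was lowered by three tenths of a kcal/mol, to match DFT on like steps. Zero-point energy is left out of the electronic energies, and a hydrogen moves in this step.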